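For the reaction drawn below, which bonds change, and how high is the barrier of the step? In `COC(=O)[C@:3]12[C@@H](c3nccs3)C[C@H:7]([CH:9]=[CH:8]1)[O:1][C:6]2=O>>COC(=O)[C:3]1=[CH:8][CH:9]=[CH:7]C[C@@H]1c1nccs1.O=[C:6]=[O:1]`, the bridgehead C3 carries a methyl ester group and stands next to a ring carbon that bears a thiazole ring, attached through the thiazole carbon between nitrogen and sulfur. The step drawn here, read from left to right, is a retro-Diels-Alder loss of carbon dioxide from the bicyclic adduct of a 2-pyrone and an alkene. C3 is also bonded to C8 and to the lactone carbonyl carbon C6, and it has no hydrogen. The other bridgehead, C7, bears one hydrogen and is bonded to O1, to C9 and to a ring methylene group. Three two-atom bridges link C3 and C7: C8 and C9 with the double bond between them, C6 and O1 of the lactone, and the thiazole-bearing carbon with the methylene group. Any two of these bridges close a six-membered ring with the bridgeheads. Two bonds break: C3-C6 and C7-O1. C6 leaves with O1 and its carbonyl oxygen as carbon dioxide, in which O1-C6 rises to a double bond. In the carbon skeleton, C3-C8 rises to a double bond, C9-C7 rises to a double bond and C8-C9 drops to a single bond. The product `COC(=O)[C:3]1=[CH:8][CH:9]=[CH:7]C[C@@H]1c1nccs1` has a six-membered carbon ring with two double bonds; C3 is now an alkene carbon bearing the ester group, and C7 an alkene carbon with one hydrogen.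
Barriers from the reactant at its lowest located minimum, in electronic energy, in the gas phase, on geometries optimised at B3LYP-D3(BJ)/def2-SVP. This step's barrier reads 30.1 kcal/mol at B3LYP-D3(BJ)/def2-SVP and 28.0 kcal/mol at B3LYP-D3(BJ)/def2-TZVP, a move by -2.1 kcal/mol. In its class, 244 steps computed alike, the same change comes to -2.4 kcal/mol in the median and to between -3.0 kcal/mol and -1.9 kcal/mol in eight of ten: this step lies inside that span. Take the barrier at B3LYP-D3(BJ)/def2-SVP of a next step computed alike and add the median of its class; the barrier at B3LYP-D3(BJ)/def2-TZVP should lie within 0.6 kcal/mol of that: in the class itself that held for eight of ten or more of the steps. With nothing added this step's barriers at B3LYP-D3(BJ)/def2-SVP and at B3LYP-D3(BJ)/def2-TZVP lie 2.1 kcal/mol apart; once the median is added the distance is 0.3 kcal/mol (the sum: 27.7 kcal/mol): within the allowance. This step is one of the 244 steps counted. With the geometries unchanged, a better level, ωB97M-V/def2-TZVP, gives this step a barrier of 36.5 kcal/mol.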